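Every bond stays in place across the step, and start and end are drawn alike in both `c1[c:9]([CH3:6])[c:10](-[c:4]2[c:2](-[c:5]3ccncc3)c3ccccc3n(C[C@H]3OC(C)(C)OC3)[c:1]2=[O:7])[cH:3]cc1`, case A, and `O=c1n(CC)n[c:18]2[c:13]([c:12](-[c:16]3[c:22](cnc[cH:14]3)[CH3:19])[c:15](n(Cc3c(nc(C(F)(F)F)cc3)C)n12)=[O:20])-[c:21]1ccc(c[cH:17]1)Cl`, case B. Each shows a rotation about the bond that joins two aromatic rings, through the flat form. Both axes link a six-membered ring, which holds a ring nitrogen bonded to its carbonyl carbon, to a second six-membered aromatic ring. A neural network potential named OrbMol v2 gave energies and structures. The drawings part company in the rings themselves. In case A the methyl-bearing ring is a benzene ring, the carbonyl ring is fused to another benzene ring, and the aryl ring on C2 is a pyridine ring. In case B the methyl-bearing ring is a pyridine ring, the carbonyl ring holds a second nitrogen and is fused to a five-membered ring, and the aryl ring on C13 is a chlorophenyl ring.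

Case A comes first. Around C10-C4 of case A, C9 bears a methyl group, C3 bears a hydrogen, C2 bears an aryl ring and C1 bears a carbonyl oxygen. Going through the plane brings C9 of case A past C1 and C3 past C2. The angle between the two ring planes of case A moves from about 70° through 8° at the top of the barrier to about 70°. At the top of the barrier the dihedral angle C9-C10-C4-C2 of case A comes to 172°. Where C9 of case A passes C1, the nearest approach is H6···O7 at 2.27 Å, and where C3 of case A passes C2, H3···C5 closes to 2.17 Å at the top of the barrier. In the starting form C10-C4 of case A is 1.49 Å, at the top of the barrier 1.51 Å, in the final form 1.49 Å. In the starting form the angle C9-C10-C4 of case A is 121°, at the top of the barrier 128°, in the final form 121°. C2-C5 of case A turns as well on the way.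

Case B follows on the same plan. Of the four atoms beside the axis of case B, C13 bears an aryl ring, C15 bears a carbonyl oxygen, C22 bears a methyl group and C14 bears a hydrogen. The pairing of neighbours repeats: going through the plane brings C13 of case B past C14 and C15 past C22. The angle between the two ring planes of case B is about 65° in the starting form, 9° at the top of the barrier and about 70° in the final form. The dihedral angle C13-C12-C16-C22 of case B measures 171° at the top of the barrier. Where C13 of case B passes C14, the nearest approach is C21···H14 at 2.25 Å, and at the top of the barrier, where C15 of case B meets C22, O20···H19 is down to 2.28 Å. C12-C16 of case B is 1.49 Å in the starting form, 1.50 Å at the top of the barrier and 1.49 Å in the final form. The angle C12-C16-C22 of case B is 121° in the starting form, 128° at the top of the barrier and 122° in the final form. A turn about C13-C21 of case B comes with the motion.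

The energies complete the account. Energies are gas-phase electronic energy, counted from the starting form. The passage costs a barrier of 26.5 kcal/mol for case A and a barrier of 20.0 kcal/mol for case B. One starting conformer of each molecule was followed. The end of case A lies at 0.2 kcal/mol against the start, which counts as level, and the end of case B lies at 0.1 kcal/mol against the start, which counts as level. From case B to case A the barrier goes up by 6.5 kcal/mol. The side chains also diverge: case A carries a methylene link to a dioxolane ring with paired methyl groups, whereas case B carries an ethyl group and a methylene link to a pyridine ring bearing a trifluoromethyl group. These are different molecules, so a gap in barrier need not come from the axis alone. Each barrier belongs to the path traced here. Each molecule has a single computed transition state here, and more may exist. Both paths rest on the same calculation. The potential imitates ωB97M-V in def2-TZVPD.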